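At the reacting atoms of `O=c1o[c:3](-c2ccccc2)[cH:1][cH:7][cH:4]1.Cl[C:8]#[CH:2]>>O=C1O[C@@:3]2(c3ccccc3)[CH:1]=[CH:7][C@@H:4]1[CH:2]=[C:8]2Cl`, C3 of the pyrone carries the phenyl group and the ring oxygen, while C4 carries one hydrogen and is bonded to the carbonyl carbon of the ring. As drawn, from left to right, this step is a Diels-Alder reaction of a 2-pyrone with an alkyne. The pyrone is a six-membered ring holding an ester group: ring oxygen and carbonyl carbon sit side by side, and the other four ring atoms are C3, C1, C7 and C4, in that order. C1 and C7 carry one hydrogen each. Read with localised double bonds, the pyrone has C1-C3 and C4-C7 as its double bonds, with C7-C1 as the single bond between them. The alkyne has two different ends: C8 carries the chlorine, C2 carries a hydrogen, and C2-C8 is the triple bond. Two bonds form: C4-C2 joins two carbons that each carry one hydrogen, and C3-C8 joins the carbon with the phenyl group to the carbon with the chlorine. C1-C3 drops to a single bond, and so does C4-C7. C7-C1 rises to a double bond. C2-C8 drops to a double bond. As drawn, the ester group itself keeps all its bonds. New in the product is a carbon ring running through C3, C1, C7, C4, C2 and C8, with the ester group spanning C3 and C4 as a bridge. C3 now bears the ring oxygen, the phenyl group, C1 and C8; C4 bears its hydrogen, the carbonyl carbon, C7 and C2. Gas phase, electronic energies, barriers from the separated molecules; the geometries come from B3LYP-D3(BJ)/def2-SVP. 18.6 kcal/mol at B3LYP-D3(BJ)/def2-SVP, 23.4 kcal/mol at ωB97M-V/def2-TZVP: this step's barrier moves by +4.8 kcal/mol between the two. Among the 163 steps of its class computed alike the median move is +4.7 kcal/mol; between +4.0 kcal/mol and +7.1 kcal/mol lie eight of ten: this step lies inside that span. Add the class's median to a barrier at B3LYP-D3(BJ)/def2-SVP: in eight of ten or more of these steps the sum lay within 2.4 kcal/mol of the barrier at ωB97M-V/def2-TZVP; on a next step of the class allow for as much. For this step the sum is 23.3 kcal/mol and the barrier at ωB97M-V/def2-TZVP 23.4 kcal/mol: 0.1 kcal/mol apart, within the allowance; taken as it is, the barrier at B3LYP-D3(BJ)/def2-SVP misses that at ωB97M-V/def2-TZVP by 4.8 kcal/mol; this step is one of the 163 steps counted.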